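`COc1cccc(CC[S@@H+:7][SiH2-:1])c1>>COc1cccc(CC[S:7][SiH3:1])c1`

`FC(F)(F)c1cccc(CC[S@H+:7][SiH2-:1])c1>>FC(F)(F)c1cccc(CC[S:7][SiH3:1])c1`

One class holds both reactions shown: taken from left to right as drawn, either one is a shift of a hydrogen from sulfur to silicon in the Lewis adduct of a silylene with a single thiol molecule, the second half of the insertion into the S-H bond, computed in the gas phase.

One group separates the two structures: the methoxy group of the 3-methoxyphenyl member stands, in the 3-(trifluoromethyl)phenyl member, as a trifluoromethyl group on the same ring carbon. On the left-hand side of each reaction stands one molecule, an adduct in which the sulfur S7 carries a formal positive charge and the silicon Si1 a formal negative charge. S7 is bonded there to three partners: Si1, the hydrogen H7 and the end carbon of a two-carbon chain that runs to the benzene ring. Si1 bears two hydrogens besides S7. On the right-hand side stands again one molecule, with no formal charge on either atom: S7 has two bonds, one to Si1 and one to the chain, and Si1 bears three hydrogens, the former H7 among them. In both members the right-hand side has the new bond Si1-H7, and S7-H7 is lost. The changed group sits on neither S7 nor Si1 and on no atom next to them, on either side of the reaction. It stands further off, on the ring carbon meta to the carbon that bears the chain, and two methylene carbons lie between that ring and S7.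

The four reaction energies are electronic energies, computed for the gas phase; lower means more negative or less positive, and a lower member is named only where the two differ by more than 1.0 kcal/mol; the same structures, those optimised at B3LYP-D3(BJ)/def2-SVP, are used at both levels; one definition serves both members: right-hand side less left-hand side, taken between the reactant and the product, each at its lowest located minimum.

The 3-methoxyphenyl member has a reaction energy of -41.7 kcal/mol at B3LYP/def2-SVP, the 3-(trifluoromethyl)phenyl member one of -42.0 kcal/mol: too close to call, the difference being 0.3 kcal/mol.

The 3-methoxyphenyl member's reaction energy at B3LYP-D3(BJ)/def2-SVP amounts to -43.9 kcal/mol, the 3-(trifluoromethyl)phenyl member's to -42.8 kcal/mol; the two differ by 1.1 kcal/mol, with the 3-methoxyphenyl member the lower.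

The 3-(trifluoromethyl)phenyl member's reaction energy less the 3-methoxyphenyl member's equals the energy of an exchange on paper, in which the 3-(trifluoromethyl)phenyl member's reaction runs forwards and the 3-methoxyphenyl member's backwards.

Putting B3LYP-D3(BJ)/def2-SVP in place of B3LYP/def2-SVP shifts the 3-methoxyphenyl member's reaction energy by -2.2 kcal/mol and the 3-(trifluoromethyl)phenyl member's by -0.8 kcal/mol; with its sign, the difference is -0.3 kcal/mol before and +1.1 kcal/mol after the change, 1.4 kcal/mol apart.

For this class the count runs over 123 pairs, which draw on 117 reactions: by size, reaction energies shift by 0.8 kcal/mol in the median and differences change by 1.1 kcal/mol; eight in ten differences change by no more than 2.2 kcal/mol; a lower member can be named at B3LYP/def2-SVP in 53 pairs: at B3LYP-D3(BJ)/def2-SVP the same member is lower in 26, the other in 5, and the call is too close in 22; this pair is one of the pairs counted for the class.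

In the case of one more pair from this class, take the difference as it stands at B3LYP/def2-SVP and use that value at B3LYP-D3(BJ)/def2-SVP: eight pairs out of ten stay within 2.2 kcal/mol; of the 53 ranked pairs the ranking survives in 26; single reaction energies are shifted no more than differences in this class: 0.8 kcal/mol against 1.1 kcal/mol in the median; the 2.2 kcal/mol reflects how the differences scatter, not how accurate either level is.

Held against that rule, this pair's difference changes by 1.4 kcal/mol, within the rule's 2.2 kcal/mol; the call is too close at B3LYP/def2-SVP; at B3LYP-D3(BJ)/def2-SVP the lower reaction energy belongs to the 3-methoxyphenyl member.

How often such an estimate holds was counted on some computed cases of the class; for further cases it may hold less often.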